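`C=[C:9]1[O:1][C:8](=O)[C@:6]1(C)C(F)F`

On C6 of the reactant `C=[C:9]1[O:1][C:8](=O)[C@:6]1(C)C(F)F` sit a methyl group and a difluoromethyl group, and the ring carbons C8 and C9 complete its four substituents; the drawing marks the configuration at this centre. C8 carries an exocyclic carbonyl oxygen and C9 a methylene group joined by a double bond, while O1 carries nothing beyond its two ring neighbours, C8 and C9. The two fluorine atoms stand on the carbon attached to C6, one bond outside the ring. The reactant's ring has four atoms: three carbons and one oxygen. Written out with its labels, the step is `C=[C:9]1[O:1][C:8](=O)[C@:6]1(C)C(F)F>>C=[C:9]=[O:1].C[C:6](C(F)F)=[C:8]=O`. As drawn, from left to right, this step is a [2+2] cycloreversion of a 4-alkylidene beta-lactone to two ketenes.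

Two bonds break, C6-C9 and C8-O1, and these two share no atom. The four ring atoms thus part into two pairs: C9 stays with O1, and C6 stays with C8. Every pair of heavy atoms bonded in the products is already bonded in the reactant, and no bond forms as drawn. What changes within each pair is the bond order. O1-C9 rises to a double bond, which gives `C=[C:9]=[O:1]`, ketene itself, with the methylene group still on C9. C6-C8 rises to a double bond, which gives `C[C:6](=[C:8]=O)C(F)F`, a ketene whose C8 keeps its carbonyl oxygen and whose C6 keeps the methyl group and the difluoromethyl group. In that product C6 has three neighbours, the methyl group, the difluoromethyl group and C8, and the drawing carries no mark of configuration. One molecule goes in and two come out, each with a carbon-carbon double bond and a carbon-oxygen double bond on a shared carbon.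

The drawn structures name the bonds that change; they leave open how far each has come at the saddle point. In the calculation a path was followed from the saddle point down to both ends, and along it the changes in C6-C9, C8-O1, C6-C8 and O1-C9 can be read. How far have the two breaking bonds come at the saddle point, and where does this step stand among the steps of its class?

A bond's progress is the share made of its change in Wiberg bond order from end to end of the path; the energies, electronic, in the gas phase, at B3LYP-D3(BJ)/def2-SVP, count from the minimum at the reactant end of the path. 47.9 kcal/mol up to the saddle point, +23.0 kcal/mol from end to end of the path. The saddle point has C6-C9 at 1.71 Å (bond order 0.64) and C8-O1 at 2.41 Å (bond order 0.13). There the two breaking bonds have come 60% of their way on the mean; in its class, 53 steps computed alike, the median is 57% and eight of ten lie between 54% and 62%: this step lies inside that span. Halved at the median of their reaction energies, +24.5 kcal/mol, these steps show a median of 60% at the saddle points of the less uphill half and of 56% in the other half: in this class the bonds have come further at the saddle points of the less uphill steps; this step is of the less uphill half. The 154 classes computed alike, cut in three by their median reaction energies: in the most downhill third (-108.0 kcal/mol to -35.0 kcal/mol) the classes' saddle points lie at a median of 26%, in the middle third at 39%, in the third at the uphill end (-10.0 kcal/mol to +38.3 kcal/mol) at 51%; this step's class, at +24.5 kcal/mol, is of the last third; for related steps textbooks know this direction, the more downhill the earlier the saddle point, as the Hammond postulate; inside this step's own class, as said, the halves do not show it. Over the steps of this step's class the bond in C6-C9's place is the further along at the saddle point in 0 of every 100, the one in C8-O1's place in 98; in 2 the two are level or no call can be made; in this step C8-O1 is the further along. On a next step of this step's class allow for 5 points to either side of the class's median: eight of ten or more of its steps lie within that.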